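`Cc1cc(Cc2ccccc2)c[c:8]([N:1]=[N+:2]=[N-:7])[n:9]1`

One bond has to be made, N9-N7, and none has to break, in the step drawn as `Cc1cc(Cc2ccccc2)c[c:8]([N:1]=[N+:2]=[N-:7])[n:9]1>>Cc1cc(Cc2ccccc2)c[c:8]2[n:1][n:2][n:7][n:9]12`. The chain of three nitrogens stays attached to the ring through C8-N1, which gains double-bond character. As I read the drawing, the end of that chain, N7, swings round to the ring nitrogen N9, the neighbour of C8. The product carries a new five-membered ring fused to the old six-membered one, and the methyl and benzyl groups stay where they were drawn.

As drawn, from left to right, this step is an azide-tetrazole ring closure.

The saddle point and the minima on both sides were optimised at B3LYP-D3(BJ)/def2-SVP, and every other level in this account is a single point on those structures. As someone who plans syntheses and reads such numbers second-hand, I have two questions. How far does the barrier differ when the level changes? And what height does each level give it?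

The setting, unless another is named: electronic energy, B3LYP-D3(BJ)/def2-SVP, the gas phase, with a barrier measured from the reactant at its lowest located minimum.

Take the shifts one at a time, beginning with the dispersion term. At B3LYP-D3(BJ)/def2-SVP, in electronic energy, the D3(BJ) dispersion term moves the barrier, counted from the reactant at its lowest located minimum, by 0.8 kcal/mol: the two values count as about the same. Now a new functional and a new basis set arrive in the same move. In electronic energy in the gas phase, the change from B3LYP-D3(BJ)/def2-SVP to PBE0-D3(BJ)/def2-TZVP//B3LYP-D3(BJ)/def2-SVP moves the barrier, counted from the reactant at its lowest located minimum, by 0.3 kcal/mol: the two values count as about the same. The next level makes a move of that kind too. In electronic energy in the gas phase, the change from B3LYP-D3(BJ)/def2-SVP to ωB97M-V/def2-TZVP//B3LYP-D3(BJ)/def2-SVP moves the barrier, counted from the reactant at its lowest located minimum, by 0.2 kcal/mol: the two values count as about the same. The last level keeps the basis set of the starting level. In electronic energy in the gas phase, the change from B3LYP-D3(BJ)/def2-SVP to ωB97X-D/def2-SVP//B3LYP-D3(BJ)/def2-SVP raises the barrier, counted from the reactant at its lowest located minimum, by 1.4 kcal/mol.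

Those were differences, and a chemist planning a route wants the heights themselves. Level after level on the same structures (the saddle point and the minima on both sides, from B3LYP-D3(BJ)/def2-SVP), the barrier in electronic energy above the reactant at its lowest located minimum in the gas phase reads 19.3 kcal/mol at B3LYP-D3(BJ)/def2-SVP, 20.1 kcal/mol at B3LYP/def2-SVP, 19.0 kcal/mol at PBE0-D3(BJ)/def2-TZVP, 19.1 kcal/mol at ωB97M-V/def2-TZVP and 20.7 kcal/mol at ωB97X-D/def2-SVP.

What about the other end of the path, the product measured against the reactant? I begin at the level of the structures, where the calculation has a reaction energy that comes to -1.3 kcal/mol in electronic energy between the reactant and the product, each at its lowest located minimum at B3LYP-D3(BJ)/def2-SVP in the gas phase. Next to it stands a reaction energy that comes to -0.2 kcal/mol in electronic energy between the reactant and the product, each at its lowest located minimum at B3LYP/def2-SVP//B3LYP-D3(BJ)/def2-SVP in the gas phase. Then comes a reaction energy that comes to -6.6 kcal/mol in electronic energy between the reactant and the product, each at its lowest located minimum at PBE0-D3(BJ)/def2-TZVP//B3LYP-D3(BJ)/def2-SVP in the gas phase. The fourth entry is a reaction energy that comes to -6.6 kcal/mol in electronic energy between the reactant and the product, each at its lowest located minimum at ωB97M-V/def2-TZVP//B3LYP-D3(BJ)/def2-SVP in the gas phase. The last entry is a reaction energy that comes to -5.4 kcal/mol in electronic energy between the reactant and the product, each at its lowest located minimum at ωB97X-D/def2-SVP//B3LYP-D3(BJ)/def2-SVP in the gas phase.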